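Start with what hangs on the reacting atoms of `N#Cc1cccc(/[CH:2]=[CH:3]/[CH2:1][O:8][CH:5]=[CH2:6])c1`. C2 is the alkene carbon that carries the aryl ring, a benzene ring with a cyano group meta to the point of attachment. Its alkene partner C3 bears a hydrogen and is joined to C1, a methylene bonded to the ether oxygen O8. On the far side of O8 sits a plain vinyl group, with C5 bonded to the terminal methylene C6. The alkene is drawn trans. This is an allyl vinyl ether, and the one substituent on the chain C6, C5, O8, C1, C3, C2 is the aryl ring on C2.

To a bench chemist that drawing says Claisen rearrangement. Across `N#Cc1cccc(/[CH:2]=[CH:3]/[CH2:1][O:8][CH:5]=[CH2:6])c1>>N#Cc1cccc([C@H:2]([CH2:6][CH:5]=[O:8])[CH:3]=[CH2:1])c1`, C6-C2 forms and O8-C1 breaks. C5-O8 rises to a double bond, the carbonyl of an aldehyde. C1-C3 rises to a double bond, a new terminal alkene. C6-C5 drops to a single bond, and C3-C2 drops to a single bond. C2 ends up carrying four different groups: hydrogen, the aryl ring, the new vinyl group and the methylene of the aldehyde arm.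

Both paths make and break exactly these bonds, through a ring of six reacting atoms at the transition state. They go by two names, chair and boat. As drawn, the chair path ends at `[CH2:1]=[CH:3][C@H:2]([CH2:6][CH:5]=[O:8])c1cccc(C#N)c1` and the boat path at `[CH2:1]=[CH:3][C@@H:2]([CH2:6][CH:5]=[O:8])c1cccc(C#N)c1`, but these are mirror images, and since the reactant is achiral, each path gives both.

The forecaster pictured the aryl group on C2 pointing out and away from the forming ring in the chair. It reasoned that the ends of the array would eclipse each other in the boat and that the aryl group would be pushed toward a flagpole-like spot. The forecaster judged that the gap would be the plain chair preference of a six-membered array plus an extra penalty for the aryl group in the boat. The forecaster expected that the chair path would have the lower barrier by a clear margin.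

Barriers are counted from the reactant at its lowest located minimum; unless something else is named they are given in electronic energy, in the gas phase, at ωB97M-V/def2-TZVP//B3LYP-D3(BJ)/def2-SVP. On the order of the two paths, the blind forecast that the chair path would have the lower barrier holds: the barrier in electronic energy above the reactant at its lowest located minimum at ωB97M-V/def2-TZVP//B3LYP-D3(BJ)/def2-SVP in the gas phase on the boat path, 38.5 kcal/mol, is higher than that on the chair path, 34.2 kcal/mol. The blind forecast of 6.0 kcal/mol for the gap by which the chair path would lie below the other, both barriers taken in electronic energy above the reactant at its lowest located minimum at ωB97M-V/def2-TZVP//B3LYP-D3(BJ)/def2-SVP in the gas phase, came out 1.7 kcal/mol too large, which counts as a hit.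

As the calculation has it, the chair path is favoured over the boat path, of the paths computed, and the barrier in electronic energy above the reactant at its lowest located minimum at ωB97M-V/def2-TZVP//B3LYP-D3(BJ)/def2-SVP in the gas phase of the boat path lies 4.3 kcal/mol above that of the chair path. The calculation also has it that the barrier in electronic energy above the reactant at its lowest located minimum at B3LYP-D3(BJ)/def2-SVP in the gas phase on the chair path, 28.9 kcal/mol, is lower than that on the boat path, 32.1 kcal/mol. Turning to where the paths end, the reaction energy in electronic energy between the separate, relaxed molecules of the two sides at ωB97M-V/def2-TZVP//B3LYP-D3(BJ)/def2-SVP in the gas phase on the chair path, -14.2 kcal/mol, and that on the boat path, -14.2 kcal/mol, are about the same.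

Now for the two transition states, one path at a time. The chair path reaches its transition state with 2.37 Å for C6-C2 and 1.99 Å for O8-C1 at the chair transition state. The boat path reaches its transition state with 2.45 Å for C6-C2 and 2.04 Å for O8-C1 at the boat transition state. These are the distances of the bond being made and the bond being lost.

How far has each path come at that point? By bond order is meant the Wiberg bond order in the IAO basis, at B3LYP-D3(BJ)/def2-SVP. The mean share of their change in bond order that the two forming and breaking bonds have made at the chair transition state, 45%, and that at the boat transition state, 46%, are about the same, and the transition state is central in both paths. Taking the two bonds against each other, at the chair transition state, C6-C2 is less advanced than O8-C1, and at the boat transition state, C6-C2 is less advanced than O8-C1. For the balance between the two changes, the synchronicity at the chair transition state, 0.68, is larger than that at the boat transition state, 0.60.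

Does the C6-C2 distance at the transition state go along with the barrier here?

In this pair the lower barrier in electronic energy above the reactant at its lowest located minimum at ωB97M-V/def2-TZVP//B3LYP-D3(BJ)/def2-SVP in the gas phase goes with the shorter C6-C2 distance at the transition state.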